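The six-membered ring of `C[C@H:2]1[CH:3]=[C:4](c2cccc([N+](=O)[O-])c2)[CH2:1][N:5]=[N:9]1` holds two adjacent nitrogens, N5 and N9, joined by a double bond. C2, bonded to N9, bears a methyl group and a hydrogen and is a stereocentre. C1, bonded to N5, is a plain methylene. Between these two carbons stand C3 and C4, joined by a double bond, and C4, the neighbour of C1, bears a phenyl ring with a nitro group at its meta position.

The step as drawn is `C[C@H:2]1[CH:3]=[C:4](c2cccc([N+](=O)[O-])c2)[CH2:1][N:5]=[N:9]1>>C/[CH:2]=[CH:3]\[C:4](c1cccc([N+](=O)[O-])c1)=[CH2:1].[N:5]#[N:9]`. As drawn, from left to right, this step is a retro-Diels-Alder loss of dinitrogen from a 3,6-dihydropyridazine to a diene. Two bonds break, C2-N9 and C1-N5, and N5 and N9 leave the ring as a molecule of their own. In the drawn product, C2-C3 and C4-C1 are double bonds, C3-C4 is a single bond, and N5-N9 is a triple bond.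

How high is the barrier to this loss? How far does its value differ from one level of theory to another? And what reaction energy stands at the other end of the step? The discussion covers this one saddle point and gives a verdict on none of the levels.

The saddle point and the minima on both sides were optimised at B3LYP-D3(BJ)/def2-SVP, and each of the other levels is a single point on those geometries. The level is B3LYP-D3(BJ)/def2-SVP in the gas phase and the energies are given in electronic energy, unless something else is named; a barrier is counted from the reactant at its lowest located minimum.

Four further levels stand beside the geometry's own, and their shifts come ahead of the barriers themselves. The first differs from the geometry's own level in both functional and basis set: in electronic energy in the gas phase, the change from B3LYP-D3(BJ)/def2-SVP to M06-2X/def2-TZVP//B3LYP-D3(BJ)/def2-SVP raises the barrier, counted from the reactant at its lowest located minimum, by 2.6 kcal/mol. The second keeps the basis set and changes the functional alone: in electronic energy in the gas phase, the change from B3LYP-D3(BJ)/def2-SVP to PBE0-D3(BJ)/def2-SVP//B3LYP-D3(BJ)/def2-SVP raises the barrier, counted from the reactant at its lowest located minimum, by 4.2 kcal/mol. The third pairs that same functional with another basis set: in electronic energy in the gas phase, the change from B3LYP-D3(BJ)/def2-SVP to PBE0-D3(BJ)/def2-TZVP//B3LYP-D3(BJ)/def2-SVP raises the barrier, counted from the reactant at its lowest located minimum, by 3.0 kcal/mol. The fourth again differs in both functional and basis set: in electronic energy in the gas phase, the change from B3LYP-D3(BJ)/def2-SVP to ωB97X-D/6-311+G(d,p)//B3LYP-D3(BJ)/def2-SVP raises the barrier, counted from the reactant at its lowest located minimum, by 4.2 kcal/mol.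

The barriers themselves now take the same order, headed by the geometry's own level. On the geometries optimised at B3LYP-D3(BJ)/def2-SVP, the saddle point's and those of the minima on both sides, the barrier in electronic energy above the reactant at its lowest located minimum in the gas phase comes to 13.7 kcal/mol at B3LYP-D3(BJ)/def2-SVP, 16.3 kcal/mol at M06-2X/def2-TZVP, 17.9 kcal/mol at PBE0-D3(BJ)/def2-SVP, 16.7 kcal/mol at PBE0-D3(BJ)/def2-TZVP and 17.8 kcal/mol at ωB97X-D/6-311+G(d,p).

Now the reaction energies, in that order once more. The geometry's own level returns a reaction energy of -28.8 kcal/mol in electronic energy between the separate, relaxed molecules of the two sides at B3LYP-D3(BJ)/def2-SVP in the gas phase. Next stands a reaction energy of -34.6 kcal/mol in electronic energy between the separate, relaxed molecules of the two sides at M06-2X/def2-TZVP//B3LYP-D3(BJ)/def2-SVP in the gas phase. The two levels that share a functional give, on the first basis set, a reaction energy of -20.9 kcal/mol in electronic energy between the separate, relaxed molecules of the two sides at PBE0-D3(BJ)/def2-SVP//B3LYP-D3(BJ)/def2-SVP in the gas phase. On the second basis set, that functional gives a reaction energy of -24.8 kcal/mol in electronic energy between the separate, relaxed molecules of the two sides at PBE0-D3(BJ)/def2-TZVP//B3LYP-D3(BJ)/def2-SVP in the gas phase. The remaining level closes the series with a reaction energy of -31.2 kcal/mol in electronic energy between the separate, relaxed molecules of the two sides at ωB97X-D/6-311+G(d,p)//B3LYP-D3(BJ)/def2-SVP in the gas phase.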